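Let us stand at the board and begin with the labelled ring, `C[Si](C)(C)C[C:7]1=[CH:3][C@H:8](C)[N:6]=[N:9][CH2:4]1`. C8 carries a methyl group and a hydrogen, and it is bonded to N6. C4, bonded to N9, is a methylene carbon with two hydrogens. C7, the neighbour of C4, carries the trimethylsilylmethyl group, and C3, between C7 and C8, carries one hydrogen. The ring as drawn has six atoms, with a carbon-carbon double bond C3-C7 on one side and a nitrogen-nitrogen double bond N9-N6 on the other.

We now write out the whole step: `C[Si](C)(C)C[C:7]1=[CH:3][C@H:8](C)[N:6]=[N:9][CH2:4]1>>C[Si](C)(C)C[C:7](/[CH:3]=[CH:8]/C)=[CH2:4].[N:9]#[N:6]`. The step drawn here, read from left to right, is a retro-Diels-Alder loss of dinitrogen from a 3,6-dihydropyridazine to a diene. Reading the two sides, we see that C8-N6 and C4-N9 break. C3-C7 drops to a single bond, C8-C3 and C7-C4 each rise to a double bond, and N9-N6 rises to a triple bond. The trimethylsilylmethyl group stays on C7 in the product, and the methyl group stays on C8.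

Three things are open for us. How high is the saddle point? From which starting point do we count it? How far does the number move when we change the level of theory or the medium?

We fix our convention now: barriers are counted from the reactant at its lowest located minimum; unless something else is named they are given in electronic energy, in the gas phase, at ωB97M-V/def2-TZVP//B3LYP-D3(BJ)/def2-SVP. On that count, the step has a barrier of 12.9 kcal/mol in electronic energy above the reactant at its lowest located minimum at ωB97M-V/def2-TZVP//B3LYP-D3(BJ)/def2-SVP in the gas phase. The reactant is a single molecule, and the path has a minimum of its own at the reactant end. Taking that starting point, the calculation finds a barrier of 12.9 kcal/mol in electronic energy above the minimum at the reactant end of the path at ωB97M-V/def2-TZVP//B3LYP-D3(BJ)/def2-SVP in the gas phase.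

Now we turn to the level of theory, on the same geometries. The barrier in electronic energy above the reactant at its lowest located minimum in the gas phase, always with the saddle point and the minima on both sides as optimised at B3LYP-D3(BJ)/def2-SVP, comes to 9.4 kcal/mol at B3LYP-D3(BJ)/def2-SVP, 8.6 kcal/mol at B3LYP-D3(BJ)/6-31G(d), 7.9 kcal/mol at B3LYP-D3(BJ)/def2-TZVP, 13.4 kcal/mol at PBE0-D3(BJ)/def2-SVP and 12.9 kcal/mol at ωB97M-V/def2-TZVP. Our reference for the shifts is the geometry's own level, and going from B3LYP-D3(BJ)/def2-SVP to B3LYP-D3(BJ)/6-31G(d)//B3LYP-D3(BJ)/def2-SVP, in electronic energy in the gas phase, moves the barrier, counted from the reactant at its lowest located minimum, by 0.8 kcal/mol, which counts as about the same. On the basis-set side, going from B3LYP-D3(BJ)/def2-SVP to B3LYP-D3(BJ)/def2-TZVP//B3LYP-D3(BJ)/def2-SVP, in electronic energy in the gas phase, lowers the barrier, counted from the reactant at its lowest located minimum, by 1.5 kcal/mol. On the functional side, going from B3LYP-D3(BJ)/def2-SVP to PBE0-D3(BJ)/def2-SVP//B3LYP-D3(BJ)/def2-SVP, in electronic energy in the gas phase, raises the barrier, counted from the reactant at its lowest located minimum, by 4.0 kcal/mol.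

Last comes the medium. Going from the gas phase to a conductor-like polarizable continuum model of acetonitrile at B3LYP-D3(BJ)/def2-SVP, in electronic energy, raises the barrier, counted from the reactant at its lowest located minimum, by 1.8 kcal/mol. For the second model of that solvent, going from the gas phase to the SMD (solvation model based on density) continuum model of acetonitrile at B3LYP-D3(BJ)/def2-SVP, in electronic energy, raises the barrier, counted from the reactant at its lowest located minimum, by 2.2 kcal/mol. For the remaining medium, going from the gas phase to the SMD (solvation model based on density) continuum model of toluene at B3LYP-D3(BJ)/def2-SVP, in electronic energy, raises the barrier, counted from the reactant at its lowest located minimum, by 1.1 kcal/mol.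

Where does the step lead? The step has a reaction energy in electronic energy between the minima at the two ends of the path at ωB97M-V/def2-TZVP//B3LYP-D3(BJ)/def2-SVP in the gas phase that comes to -33.9 kcal/mol. The step shows a reaction energy in electronic energy between the minima at the two ends of the path at B3LYP-D3(BJ)/def2-SVP in the gas phase that comes to -30.4 kcal/mol.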